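Notes to self, reading the drawing `C/[C:8]([C:9]#N)=[N:2]/[CH:7]=[CH2:1]>>C[C-:8]=[N+:2]=[CH:7][CH2:1][C:9]#N`: C8 carries a methyl group, a cyano group whose carbon is C9, and a double bond to N2. This step is classed by the bonds that change in it: a carbon-carbon bond forms, a carbon-carbon bond breaks, a carbon-nitrogen single bond becomes a double bond and a carbon-carbon double bond becomes a single bond; the other members are steps that start from one molecule, taken from a public data set and computed anew, that share this pattern. The sorting looks at the changing bonds and at which of them share an atom, at nothing beyond in the molecule; the members hold up to 9 non-hydrogen atoms. The reactant is one open chain with no formal charges. N2 is a nitrogen with two carbon neighbours and no hydrogen: C8 on one side, C7 on the other. C7 bears one hydrogen and is double-bonded to C1, a methylene end with two hydrogens. C9 has its triple bond to nitrogen and a single bond to C8. The four atoms C1, C7, N2 and C8 stand in a row, and the cyano group changes its carbon from one end of that row to the other: C8-C9 breaks and C1-C9 forms. C7-C1 drops to a single bond, and C7-N2 rises to a double bond. In the product, C1 is a methylene carbon bearing the cyano group, N2 stands between two double bonds with a formal plus charge, and C8, bonded to the methyl group and N2 alone, has a formal minus charge. Measured from the minimum at the reactant end of the path, the two barriers share one level, B3LYP-D3(BJ)/def2-SVP in the gas phase, which also gave geometries and harmonic frequencies; in this class one molecule passes through the saddle point. A barrier with zero-point energy is the electronic barrier plus the change in the energy that vibrations retain at absolute zero. This step's barrier is 50.7 kcal/mol in electronic energy and 49.4 kcal/mol with zero-point energy: a correction of -1.3 kcal/mol. 36 of this class's steps give a median correction of -2.8 kcal/mol; their middle four fifths span -3.6 kcal/mol to -1.4 kcal/mol; the step told here lies over that range. For a further step of the class: its electronic barrier less 2.8 kcal/mol, margin 1.4 kcal/mol: enough in at least four of five counted steps. Checked on this step itself: 47.9 kcal/mol from the rule, 49.4 kcal/mol from the calculation, a distance of 1.5 kcal/mol, outside the margin.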